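Two molecules stand on the left of the arrow, and the groups on their reacting atoms can be read straight off: `C=CC[N:7]=[N+:6]=[N-:9].Fc1cc(F)cc([C:2]#[CH:5])c1>>C=CC[n:7]1[n:6][n:9][cH:5][c:2]1-c1cc(F)cc(F)c1`. On the azide, N7 carries a three-carbon chain that ends in a carbon-carbon double bond. N6, in the middle, bears the formal positive charge, and N9, at the open end, bears the formal negative charge and no substituent. On the alkyne, C2 carries a phenyl ring with two fluorine atoms, and C5 carries a hydrogen.

Two bonds form, N7-C2 and N9-C5. In the product, the chain and the fluorinated phenyl ring sit on neighbouring atoms of a five-membered ring, N7 and C2. The step drawn here, read from left to right, is a 1,3-dipolar cycloaddition of an azide to an alkyne.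

How high is the barrier to this ring closure, and how far does that number differ from level to level? The saddle point and the minima on both sides were optimised at B3LYP-D3(BJ)/def2-SVP, and at the saddle point the reacting atoms form a ring of five atoms. The level is B3LYP-D3(BJ)/def2-SVP in the gas phase, the energies are given in electronic energy and a barrier is counted from the separated molecules, unless something else is named. For the path from azide and alkyne to the saddle point, the calculation finds a barrier that comes to 12.4 kcal/mol above the separated molecules, in electronic energy at B3LYP-D3(BJ)/def2-SVP in the gas phase. The step as a whole comes out with a -74.7 kcal/mol reaction energy between the separate, relaxed molecules of the two sides, in electronic energy at B3LYP-D3(BJ)/def2-SVP in the gas phase.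

Every other level is a single point on those optimised structures. Next comes the same functional with another basis set, B3LYP-D3(BJ)/def2-TZVP. What does this level make of the saddle point? Its single point yields a barrier that comes to 16.4 kcal/mol above the separated molecules, in electronic energy at B3LYP-D3(BJ)/def2-TZVP//B3LYP-D3(BJ)/def2-SVP in the gas phase. For the step as a whole there stands a -66.3 kcal/mol reaction energy between the separate, relaxed molecules of the two sides, in electronic energy at B3LYP-D3(BJ)/def2-TZVP//B3LYP-D3(BJ)/def2-SVP in the gas phase. How far does this barrier lie from the one at the geometry's own level? In electronic energy in the gas phase, the change from B3LYP-D3(BJ)/def2-SVP to B3LYP-D3(BJ)/def2-TZVP//B3LYP-D3(BJ)/def2-SVP raises the barrier, counted from the separated molecules, by 4.0 kcal/mol.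

The remaining level differs in functional and basis set at once: M06-2X/6-311+G(d,p). What does it give on the same structures? Here the calculation has a barrier that comes to 17.9 kcal/mol above the separated molecules, in electronic energy at M06-2X/6-311+G(d,p)//B3LYP-D3(BJ)/def2-SVP in the gas phase. The step as a whole stands at a -73.9 kcal/mol reaction energy between the separate, relaxed molecules of the two sides, in electronic energy at M06-2X/6-311+G(d,p)//B3LYP-D3(BJ)/def2-SVP in the gas phase. And the distance from the geometry's own level? In electronic energy in the gas phase, the change from B3LYP-D3(BJ)/def2-SVP to M06-2X/6-311+G(d,p)//B3LYP-D3(BJ)/def2-SVP raises the barrier, counted from the separated molecules, by 5.5 kcal/mol.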